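Student: If one saddle point can be quoted with several barriers, what is "the barrier" of this azide step?

Tutor: Begin with the molecules as drawn, before any energy. The azide `Fc1c(F)c(F)c([N:9]=[N+:7]=[N-:4])c(F)c1F` has its end nitrogen N9 bonded to a benzene ring that carries five fluorine atoms; N7 stands in the middle of the chain and N4 at its free end. The partner `CS(=O)(=O)[C:2]#[N:6]` has a cyano group, made of C2 and N6, and C2 is bonded to the sulfur of a methylsulfonyl group. The whole step reads `Fc1c(F)c(F)c([N:9]=[N+:7]=[N-:4])c(F)c1F.CS(=O)(=O)[C:2]#[N:6]>>CS(=O)(=O)[c:2]1[n:9](-c2c(F)c(F)c(F)c(F)c2F)[n:7][n:4][n:6]1`. Comparing the two sides, two bonds form: N9-C2 and N4-N6. The product has a five-membered ring of four nitrogen atoms and one carbon atom, with the fluorinated ring on one nitrogen and the sulfonyl group on the carbon. The step drawn here, read from left to right, is a 1,3-dipolar cycloaddition of an organic azide to a cyano group.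

Three questions are open. How high does the saddle point of this step stand above the starting molecules? How does that number move when the same structures are evaluated with another method? And where does the path end in energy?

A barrier is a difference between two energies, so each quoted number needs its conventions attached. Here, energies are given in electronic energy at ωB97M-V/def2-TZVP//B3LYP-D3(BJ)/def2-SVP in the gas phase and a barrier is counted from the separated molecules, unless something else is named. With that settled, the step has a barrier of 15.8 kcal/mol in electronic energy above the separated molecules at ωB97M-V/def2-TZVP//B3LYP-D3(BJ)/def2-SVP in the gas phase.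

Now keep the geometries fixed and change only the way the energy is evaluated. One set of structures, the saddle point and the minima on both sides as optimised at B3LYP-D3(BJ)/def2-SVP, gives a barrier in electronic energy above the separated molecules in the gas phase of 8.6 kcal/mol at B3LYP-D3(BJ)/def2-SVP, 18.2 kcal/mol at B3LYP/6-31G(d), 13.9 kcal/mol at M06-2X/6-31G(d) and 15.8 kcal/mol at ωB97M-V/def2-TZVP. Each of these numbers belongs to the same saddle point. Two of them can also be set against the level that produced the structures. In electronic energy in the gas phase, the change from B3LYP-D3(BJ)/def2-SVP to B3LYP/6-31G(d)//B3LYP-D3(BJ)/def2-SVP raises the barrier, counted from the separated molecules, by 9.6 kcal/mol. In electronic energy in the gas phase, the change from B3LYP-D3(BJ)/def2-SVP to M06-2X/6-31G(d)//B3LYP-D3(BJ)/def2-SVP raises the barrier, counted from the separated molecules, by 5.3 kcal/mol.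

That leaves the far end of the path. The step has a -30.3 kcal/mol reaction energy in electronic energy between the minima at the two ends of the path at ωB97M-V/def2-TZVP//B3LYP-D3(BJ)/def2-SVP in the gas phase. The path shows a -26.2 kcal/mol reaction energy in electronic energy between the minima at the two ends of the path at B3LYP-D3(BJ)/def2-SVP in the gas phase.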